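`[CH2:8]=[N+:3]=[N-:5].O=C1N(C2CC2)C(=O)[CH:6]=[CH:7]1`

I start with the ring in which the bonds change. At the saddle point the reacting atoms form a ring of five atoms: C8, N3, N5, C6 and C7. Three of them come from `[CH2:8]=[N+:3]=[N-:5]`. Two come from `O=C1N(C2CC2)C(=O)[CH:6]=[CH:7]1`.

I read the first partner. C8 is a methylene end. N3 sits in the middle and bears the positive formal charge. N5 is the terminal atom and bears the negative formal charge.

I read the second partner. C6 and C7 are joined by a double bond inside a ring of five atoms. Each of them stands next to a carbonyl group. The ring nitrogen carries a cyclopropyl group.

Now I pair the ends. C8-C7 forms. N5-C6 forms. Those are the two new bonds. C7-C6 drops to a single bond. C8-N3 drops to a single bond. What comes out is `O=C1N(C2CC2)C(=O)[C@@H:6]2[N:5]=[N:3][CH2:8][C@H:7]12`, with two rings of five atoms that share the C6 and C7 edge.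

That settles the connectivity. Now I need energies, and for them a convention: the level is B3LYP-D3(BJ)/def2-SVP in the gas phase and the energies are given in electronic energy, unless something else is named; a barrier is counted from the separated molecules. The saddle point and the minima on both sides were optimised at this level. Every other level is a single point on those geometries.

What is open? How high is the barrier at the geometry's own level? What does each of the other four levels do to it? What does each level give for the reaction energy?

I take the shifts one by one, and I keep the starting level's name as my anchor. I begin with the other basis set: going from B3LYP-D3(BJ)/def2-SVP to B3LYP-D3(BJ)/6-31G(d)//B3LYP-D3(BJ)/def2-SVP, in electronic energy in the gas phase, lowers the barrier, counted from the separated molecules, by 1.5 kcal/mol. Next in my order, going from B3LYP-D3(BJ)/def2-SVP to ωB97X-D/def2-SVP//B3LYP-D3(BJ)/def2-SVP, in electronic energy in the gas phase, raises the barrier, counted from the separated molecules, by 2.8 kcal/mol. Staying with that name, going from B3LYP-D3(BJ)/def2-SVP to ωB97X-D/def2-TZVP//B3LYP-D3(BJ)/def2-SVP, in electronic energy in the gas phase, raises the barrier, counted from the separated molecules, by 5.5 kcal/mol. For the remaining level, going from B3LYP-D3(BJ)/def2-SVP to ωB97M-V/def2-TZVP//B3LYP-D3(BJ)/def2-SVP, in electronic energy in the gas phase, raises the barrier, counted from the separated molecules, by 3.6 kcal/mol.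

Now the barriers themselves, in the same order. The starting point is a barrier in electronic energy above the separated molecules at B3LYP-D3(BJ)/def2-SVP in the gas phase that comes to 4.4 kcal/mol. The single point with the other basis set yields a barrier in electronic energy above the separated molecules at B3LYP-D3(BJ)/6-31G(d)//B3LYP-D3(BJ)/def2-SVP in the gas phase that comes to 2.9 kcal/mol. Then I note a barrier in electronic energy above the separated molecules at ωB97X-D/def2-SVP//B3LYP-D3(BJ)/def2-SVP in the gas phase that comes to 7.2 kcal/mol. Beside it stands a barrier in electronic energy above the separated molecules at ωB97X-D/def2-TZVP//B3LYP-D3(BJ)/def2-SVP in the gas phase that comes to 9.9 kcal/mol. The list of barriers closes with a barrier in electronic energy above the separated molecules at ωB97M-V/def2-TZVP//B3LYP-D3(BJ)/def2-SVP in the gas phase that comes to 8.0 kcal/mol.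

The reaction energies get their own pass. The calculation finds a reaction energy in electronic energy between the separate, relaxed molecules of the two sides at B3LYP-D3(BJ)/def2-SVP in the gas phase that comes to -35.0 kcal/mol. Then comes a reaction energy in electronic energy between the separate, relaxed molecules of the two sides at B3LYP-D3(BJ)/6-31G(d)//B3LYP-D3(BJ)/def2-SVP in the gas phase that comes to -39.2 kcal/mol. I write down a reaction energy in electronic energy between the separate, relaxed molecules of the two sides at ωB97X-D/def2-SVP//B3LYP-D3(BJ)/def2-SVP in the gas phase that comes to -42.0 kcal/mol. Its neighbour is a reaction energy in electronic energy between the separate, relaxed molecules of the two sides at ωB97X-D/def2-TZVP//B3LYP-D3(BJ)/def2-SVP in the gas phase that comes to -38.1 kcal/mol. The remaining entry is a reaction energy in electronic energy between the separate, relaxed molecules of the two sides at ωB97M-V/def2-TZVP//B3LYP-D3(BJ)/def2-SVP in the gas phase that comes to -40.3 kcal/mol.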